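`Cl[C@H:3]1[CH2:4][C:9](c2ccccc2)=[N:5]1>>Cl/[CH:3]=[N:5]/[C:9](c1ccccc1)=[CH2:4]`

`FC(F)(F)O[C@H:3]1[CH2:4][C:9](c2ccccc2)=[N:5]1>>FC(F)(F)O/[CH:3]=[N:5]/[C:9](c1ccccc1)=[CH2:4]`

The pair shown is made of two reactions of a single class: from left to right as drawn, a four-electron ring opening of a 1-azetine each time.

The chloro member and the trifluoromethoxy member share one frame and one set of bond changes. On the left-hand side of each stands a four-membered ring of C3, C4, C9 and N5. In that ring C3 carries one hydrogen and the varied group, C4 is a methylene carbon, and C9 carries the phenyl ring. N5 is joined to C9 by a double bond and to C3 by a single bond. On the right-hand side of each stands an open chain that runs from C3 through N5 and C9 to C4, and the four-membered ring is gone. C4-C3 breaks, and no bond forms between atoms that were unbonded on the left. N5-C3 rises to a double bond, C4-C9 rises to a double bond, and C9-N5 drops to a single bond.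

The one group that is changed is the substituent on C3. In the chloro member it is a chlorine atom, bound directly to C3. In the trifluoromethoxy member it is the trifluoromethoxy group, bound to C3 through its oxygen, with the three fluorines on the carbon beyond that oxygen. On both sides of each reaction the group stands on C3, an atom whose bonds change: on the left a ring carbon, on the right the end of the chain that is double-bonded to N5.

A reaction energy is, for both members, the difference between the reactant and the product, each at its lowest located minimum, left-hand side subtracted from right-hand side; reaction energies are ranked with their signs, the more negative being the lower, and not ranked at 1.0 kcal/mol or less apart; what is compared throughout is the electronic reaction energy in the gas phase; the four numbers rest on the structures optimised at B3LYP-D3(BJ)/def2-SVP.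

For the reaction energy at M06-2X/def2-TZVP the calculation returns -1.4 kcal/mol for the chloro member and -3.9 kcal/mol for the trifluoromethoxy member; the difference comes to 2.5 kcal/mol, and the lower value belongs to the trifluoromethoxy member.

The reaction energies at ωB97M-V/def2-TZVP are 0.4 kcal/mol (the chloro member) and -1.8 kcal/mol (the trifluoromethoxy member); the difference comes to 2.2 kcal/mol, and the lower value belongs to the trifluoromethoxy member.

The difference, the trifluoromethoxy member's reaction energy less the chloro member's, is what a formal exchange would cost or give: the trifluoromethoxy member's reaction forwards together with the chloro member's backwards.

On going from M06-2X/def2-TZVP to ωB97M-V/def2-TZVP the reaction energy of the chloro member shifts by +1.8 kcal/mol, the one of the trifluoromethoxy member by +2.1 kcal/mol: the difference goes from -2.5 kcal/mol to -2.2 kcal/mol, a change of 0.3 kcal/mol.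

The count for this class covers 399 pairs built from 336 reactions: signs aside, the median is 2.1 kcal/mol for a reaction energy's shift and 0.2 kcal/mol for a difference's change, and 0.6 kcal/mol bounds the change in eight pairs out of ten; 296 pairs can be ranked at M06-2X/def2-TZVP, and at ωB97M-V/def2-TZVP the ranking is unchanged in 273, reversed in none and lost, as too close, in 23; that count includes this pair.

If the pair is a new one of this class, take the difference at ωB97M-V/def2-TZVP to be its value at M06-2X/def2-TZVP: within 0.6 kcal/mol of that value eight times out of ten; in 273 of the 296 ranked pairs the lower member stays the same; for a single reaction energy the median shift is 2.1 kcal/mol, two times the difference's 0.2 kcal/mol or more; the counts compare one setting with the other and give no verdict on either level.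

In this pair the difference changes by 0.3 kcal/mol, within the rule's 0.6 kcal/mol; and the trifluoromethoxy member keeps the lower reaction energy from M06-2X/def2-TZVP to ωB97M-V/def2-TZVP.

How often such an estimate holds was counted on some computed cases of the class; for further cases it may hold less often.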